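Question: which bonds have to be made and which broken, atom by atom, in `Fc1c(F)c(F)c([N:5]=[N+:9]=[N-:7])c(F)c1F.CN(C)C(=O)[C:2]#[N:1]>>CN(C)C(=O)[c:2]1[n:5](-c2c(F)c(F)c(F)c(F)c2F)[n:9][n:7][n:1]1`?

The step drawn here, read from left to right, is a 1,3-dipolar cycloaddition of an organic azide to a cyano group.

Two bonds have to be made, N5-C2 and N7-N1, and no pair of atoms bonded on the left side is separated on the right. The left side holds two molecules. One is pentafluorophenyl azide, with a chain of three nitrogens in the order N5, N9, N7, drawn with a formal positive charge on N9 and a formal negative charge on N7. Its pentafluorophenyl ring is bonded to N5. The other molecule is a dimethylamide whose carbonyl carbon carries a cyano group: C2 is the cyano carbon, bonded to that carbonyl carbon, and N1 is the cyano nitrogen. The right side holds one molecule, a tetrazole, with a five-membered ring of one carbon and four nitrogens. The new bond N5-C2 joins the aryl-bearing end of the azide chain to the cyano carbon, and the new bond N7-N1 joins the other end of the chain to the cyano nitrogen. C2-N1, drawn as a triple bond on the left, is a ring bond of the tetrazole on the right. N5-N9 and N9-N7, drawn as double bonds in the azide, are ring bonds there as well. The tetrazole is drawn with no formal charges. The pentafluorophenyl ring and the amide carbonyl stand on neighbouring ring atoms.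

The geometries, the harmonic frequencies and the energies all come from one level, B3LYP-D3(BJ)/def2-SVP in the gas phase; both reaction energies are differences between the separate, relaxed molecules of the two sides, product side less reactant side; in this class two molecules become one. The correction of this step is +4.1 kcal/mol: its reaction energy is -31.6 kcal/mol in electronic energy and -27.5 kcal/mol with zero-point energy. Every vibration keeps some energy even at absolute zero, its zero-point energy, and the correction is the change of that energy; where two molecules join, part of their translation and rotation turns into new vibrations, which add to the product side's zero-point energy. Whatever the class, over 30,156 computed steps in which two molecules become one, the largest with 28 non-hydrogen atoms, the median of the corrections is +4.5 kcal/mol and four in five fall between +3.4 kcal/mol and +5.6 kcal/mol; without a class to go by, the rule by the count of molecules gives the estimate: the electronic reaction energy plus 4.5 kcal/mol, with a margin of 1.1 kcal/mol. That margin comes from the classes counted, most of them cycloadditions, and holds less often outside them. +4.0 kcal/mol is the median correction of 31 counted steps of this one class; four in five of them lie from +3.8 kcal/mol to +4.3 kcal/mol; this step lies inside that range. With the class known, add 4.0 kcal/mol to a further step's electronic reaction energy to get the one with zero-point energy, with a margin of 0.3 kcal/mol, that range's farthest reach from its median, which covers at least four in five of the counted steps; it is the correction's spread that the margin measures: how accurate the reaction energy is at this level is another matter. Worked on this step, the rule by the count of molecules gives -27.1 kcal/mol; the calculation has -27.5 kcal/mol; the two lie 0.4 kcal/mol apart, inside the count's margin of 1.1 kcal/mol. Worked with the class's median, -31.6 kcal/mol plus 4.0 kcal/mol comes to -27.6 kcal/mol, which lies 0.1 kcal/mol from the computed -27.5 kcal/mol, inside the class's margin of 0.3 kcal/mol; the nearer estimate is the class's.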